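Notes to self on the rearrangement `C[CH:2](CN[CH:6]=[O:4])[NH2:9]>>C[CH:2]1CN[CH:6]([NH2:9])[O:4]1`. On seeing the structures, the forecaster thought of a swap of partners inside one bent chain. What the drawing shows: the amino nitrogen N9 sits on the saturated carbon C2, which also carries the methyl group, and the formyl carbon C6 is double-bonded to O4. In the product `C[CH:2]1CN[CH:6]([NH2:9])[O:4]1` there is a five-membered ring holding one oxygen and one nitrogen. C2-N9 breaks, C6-N9 forms, C2-O4 forms, and C6-O4 drops to a single bond. The reacting atoms C2, N9, C6 and O4 make up a four-membered ring at the saddle point.

Now the reasoning toward the guesses. The forecaster reasoned that a neutral amino group would leave an alkyl carbon only at a high cost, with no good leaving group, no proton transfer and no stabilisation of charge to help. The forecaster argued that the formamide carbon should be unreactive toward a neutral nucleophile, and that the amide would give up its conjugation on the way. It reasoned that the oxygen would have to swing round to C2 while the ring was only partly assembled, so the saddle point should be tight. The forecaster judged that the methyl group on C2 and the amide nitrogen next to C6 could offer some help to positive character, but that this help would count for little against the cost. From all this one would expect a very high barrier. The forecaster assumed that the product would lie above the reactant in energy, so the transition state should come late. It pictured the old bond from C2 to N9 as well stretched there, and it expected the new bond from C6 to N9 to be already fairly short.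

On to the geometry of the optimised structures. For the migrating nitrogen's new bond, the calculation finds C6-N9 measuring 1.47 Å at the transition state, to be set beside C6-N9 measuring 1.45 Å at the product end of the path. The blind forecast of 2.05 Å for C6-N9 at the transition state is 0.58 Å longer than the calculated value. The bond being given up starts as C2-N9 measuring 1.47 Å at the reactant end of the path, and the saddle point has C2-N9 measuring 2.26 Å at the transition state. For this distance, the forecast of 2.15 Å for C2-N9 is 0.11 Å shorter than the calculated value and counts as a hit. The ring-closing contact is still open, with C2-O4 measuring 2.40 Å, against C2-O4 measuring 1.43 Å at the product end of the path. The saddle point carries a single imaginary frequency of 435i cm-1; of the stretching of the three forming and breaking bonds in the imaginary mode, C2-N9 makes up 69%.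

How high is it? A convention before any energy: unless something else is named, an energy here is an electronic energy at ωB97M-V/def2-TZVP on geometries from B3LYP-D3(BJ)/def2-SVP in the gas phase, and a barrier is counted from the minimum at the reactant end of the path. The two end points are separated by an 11.5 kcal/mol reaction energy in electronic energy between the minima at the two ends of the path at ωB97M-V/def2-TZVP//B3LYP-D3(BJ)/def2-SVP in the gas phase. Across the methods, on the geometries optimised at B3LYP-D3(BJ)/def2-SVP, the saddle point's and those of the minima on both sides, the barrier in electronic energy above the minimum at the reactant end of the path in the gas phase comes to 85.3 kcal/mol at B3LYP-D3(BJ)/def2-SVP, 89.7 kcal/mol at M06-2X/def2-TZVP and 86.4 kcal/mol at ωB97M-V/def2-TZVP. Turning to the height, the blind forecast of 62.0 kcal/mol for the barrier in electronic energy above the minimum at the reactant end of the path at ωB97M-V/def2-TZVP//B3LYP-D3(BJ)/def2-SVP in the gas phase lies 24.4 kcal/mol under the calculated value.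

How far have the bonds come at the top? A note on definitions: the charges are IAO charges and the bond orders are of Wiberg's kind, in the IAO basis, at B3LYP-D3(BJ)/def2-SVP. Bond by bond, C6-N9 has made 90% of its change in bond order at the transition state, and C2-N9 has made 68% of its change in bond order. For the closing bond, C2-O4 has made 33% of its change in bond order. Over the set, the three forming and breaking bonds have made 64% of their change in bond order on average. On where the saddle point lies along the path, the blind forecast that the transition state would be late holds: the saddle point is late.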